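`C[Si](C)(C)O[C:3]1=[CH:1][CH2:8]C[CH2:5]1`

When someone quotes a barrier for this step, which number do they mean, and what stands beside it?

Start with the drawing. C3 carries the silyloxy group and a double bond to C1. C5 sits next to C3 and holds H5, while C8 sits next to C1 and holds H8. All four carbons belong to one five-membered ring. The reaction as drawn is `C[Si](C)(C)O[C:3]1=[CH:1][CH2:8]C[CH2:5]1>>C[Si](C)(C)O[C:3]1=[CH:5]C[CH:8]=[CH:1]1.[H][H]`.

As drawn, from left to right, this step is a loss of dihydrogen from a five-membered ring (a 1,4-elimination across the ring).

Reading across the arrow, H8-C8 and C5-H5 break, and H8-H5 forms. C8-C1 rises to a double bond, C3-C5 rises to a double bond, and C1-C3 drops to a single bond.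

The forecaster reasoned that the step trades H8-C8 and C5-H5 for H8-H5 and one further pi bond between carbons. It judged that new pi bond to be worth less than the bonds lost, so the step should run uphill. The silyloxy group was expected to help only marginally. For the barrier, the forecaster reasoned that H8 and H5 must approach each other while their bonds to carbon are stretched. The saddle point was expected to carry that bond-breaking cost on top of the energy of the reaction. The silyloxy group should do little for it.

Now for the calculation. Unless something else is named, an energy here is an electronic energy at ωB97M-V/def2-TZVP on geometries from B3LYP-D3(BJ)/def2-SVP in the gas phase, and a barrier is counted from the reactant at its lowest located minimum. The saddle point comes out at a 66.0 kcal/mol barrier in electronic energy above the reactant at its lowest located minimum at ωB97M-V/def2-TZVP//B3LYP-D3(BJ)/def2-SVP in the gas phase. The blind forecast of 62.0 kcal/mol for the barrier in electronic energy above the reactant at its lowest located minimum at ωB97M-V/def2-TZVP//B3LYP-D3(BJ)/def2-SVP in the gas phase lies 4.0 kcal/mol under the calculated value.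

Next, go from the bare electronic energy through the other kinds of energy. The first stop is a 60.9 kcal/mol barrier in electronic energy with zero-point energy above the reactant at its lowest located minimum at ωB97M-V/def2-TZVP//B3LYP-D3(BJ)/def2-SVP in the gas phase.

The enthalpy of activation is the difference in heat content between the saddle point and the reactant, with vibrational energy included.

The second stop is a 60.5 kcal/mol barrier in enthalpy above the reactant at its lowest located minimum at ωB97M-V/def2-TZVP//B3LYP-D3(BJ)/def2-SVP in the gas phase. The third is a 61.1 kcal/mol barrier in free energy (harmonic, 1 atm) above the reactant at its lowest located minimum at ωB97M-V/def2-TZVP//B3LYP-D3(BJ)/def2-SVP in the gas phase. Treating the low modes differently gives a 61.2 kcal/mol barrier in free energy (low modes after Grimme, 1 atm) above the reactant at its lowest located minimum at ωB97M-V/def2-TZVP//B3LYP-D3(BJ)/def2-SVP in the gas phase. A change of standard state gives a 61.1 kcal/mol barrier in free energy (harmonic, 1 M) above the reactant at its lowest located minimum at ωB97M-V/def2-TZVP//B3LYP-D3(BJ)/def2-SVP in the gas phase, and both changes at once give a 61.2 kcal/mol barrier in free energy (low modes after Grimme, 1 M) above the reactant at its lowest located minimum at ωB97M-V/def2-TZVP//B3LYP-D3(BJ)/def2-SVP in the gas phase.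

Now keep the geometries and change the method. Side by side, the barrier in electronic energy above the reactant at its lowest located minimum in the gas phase, always with the saddle point and the minima on both sides as optimised at B3LYP-D3(BJ)/def2-SVP, comes to 62.1 kcal/mol at B3LYP-D3(BJ)/def2-SVP, 66.9 kcal/mol at B3LYP/6-31G(d), 67.1 kcal/mol at M06-2X/def2-TZVP, 62.2 kcal/mol at PBE0-D3(BJ)/def2-TZVP and 66.0 kcal/mol at ωB97M-V/def2-TZVP. Taken one at a time, set against B3LYP-D3(BJ)/def2-SVP, B3LYP/6-31G(d)//B3LYP-D3(BJ)/def2-SVP raises the barrier, counted from the reactant at its lowest located minimum, by 4.9 kcal/mol, both in electronic energy in the gas phase. In the same comparison, set against B3LYP-D3(BJ)/def2-SVP, M06-2X/def2-TZVP//B3LYP-D3(BJ)/def2-SVP raises the barrier, counted from the reactant at its lowest located minimum, by 5.0 kcal/mol, both in electronic energy in the gas phase. The third case is this: set against B3LYP-D3(BJ)/def2-SVP, PBE0-D3(BJ)/def2-TZVP//B3LYP-D3(BJ)/def2-SVP moves the barrier, counted from the reactant at its lowest located minimum, by 0.1 kcal/mol, which counts as about the same, both in electronic energy in the gas phase.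

Continuum solvent comes in next. For acetonitrile, going from the gas phase to a conductor-like polarizable continuum model of acetonitrile at B3LYP-D3(BJ)/def2-SVP, in electronic energy, moves the barrier, counted from the reactant at its lowest located minimum, by 0.9 kcal/mol, which counts as about the same, and going from the gas phase to the SMD (solvation model based on density) continuum model of acetonitrile at B3LYP-D3(BJ)/def2-SVP, in electronic energy, moves the barrier, counted from the reactant at its lowest located minimum, by 0.7 kcal/mol, which counts as about the same. For toluene, going from the gas phase to a conductor-like polarizable continuum model of toluene at B3LYP-D3(BJ)/def2-SVP, in electronic energy, moves the barrier, counted from the reactant at its lowest located minimum, by 0.5 kcal/mol, which counts as about the same, and going from the gas phase to the SMD (solvation model based on density) continuum model of toluene at B3LYP-D3(BJ)/def2-SVP, in electronic energy, moves the barrier, counted from the reactant at its lowest located minimum, by 0.1 kcal/mol, which counts as about the same.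

That leaves where the step leads. The calculation arrives at a reaction energy in electronic energy between the minima at the two ends of the path at ωB97M-V/def2-TZVP//B3LYP-D3(BJ)/def2-SVP in the gas phase that comes to 30.6 kcal/mol. Beside it stands a reaction energy in electronic energy between the minima at the two ends of the path at B3LYP-D3(BJ)/def2-SVP in the gas phase that comes to 30.5 kcal/mol. The third figure is a reaction energy in electronic energy between the separate, relaxed molecules of the two sides at ωB97M-V/def2-TZVP//B3LYP-D3(BJ)/def2-SVP in the gas phase that comes to 33.1 kcal/mol. The blind forecast of 28.0 kcal/mol for the reaction energy in electronic energy between the separate, relaxed molecules of the two sides at ωB97M-V/def2-TZVP//B3LYP-D3(BJ)/def2-SVP in the gas phase lies 5.1 kcal/mol under the calculated value.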